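Look at the bonds to be made and broken in `[H]/[N:6]=[C:7](/C)[CH2:2][CH:3](O)[NH2:8]>>[H]/[N:8]=[CH:3]/O.C[C:7]([NH2:6])=[CH2:2]`: N6-H8 has to form, while N8-H8 and C3-C2 have to break. This step is classed by the bonds that change in it: a hydrogen-nitrogen bond forms, a carbon-carbon bond breaks, a hydrogen-nitrogen bond breaks, a carbon-carbon single bond becomes a double bond, a carbon-nitrogen single bond becomes a double bond and a carbon-nitrogen double bond becomes a single bond; the other members are steps that start from one molecule, taken from a public data set and computed anew, that share this pattern. The class takes in which changing bonds share an atom and leaves out all else in a structure; in size the members go up to 10 non-hydrogen atoms.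

What are you looking at on the left? One open chain. C7 carries a methyl group and is double-bonded to N6, which bears one hydrogen. C7 is joined through the methylene carbon C2 to C3. C3 carries a hydroxyl group, an amino group on N8 and one hydrogen, and H8 is one of the two hydrogens on N8.

Where does H8 go? From N8 to N6, and at the saddle point the atoms H8, N6, C7, C2, C3 and N8 make up a ring of six atoms.

What do you get on the right? Two molecules. C3-N8 rises to a double bond, C2-C7 rises to a double bond and C7-N6 drops to a single bond. One product is `[H]/[N:8]=[CH:3]/O`, where C3 now bears the hydroxyl group and one hydrogen, and N8 bears one hydrogen. The other is `[CH2:2]=[C:7](C)[NH2:6]`, where C2 is a terminal methylene and C7 bears the methyl group and an amino group on N6, with the former H8 as one of its two hydrogens.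

Gas phase, electronic energies, barriers from the minimum at the reactant end of the path; the geometries come from B3LYP-D3(BJ)/def2-SVP. 38.6 kcal/mol at B3LYP-D3(BJ)/def2-SVP, 46.1 kcal/mol at ωB97M-V/def2-TZVP: this step's barrier moves by +7.5 kcal/mol between the two. The class's own record, 46 steps computed alike: a median move of +7.7 kcal/mol, eight of ten from +5.1 kcal/mol to +9.6 kcal/mol: this step lies inside that span. The barrier at ωB97M-V/def2-TZVP of a next step computed alike is estimated by its barrier at B3LYP-D3(BJ)/def2-SVP with the class's median added, give or take 2.6 kcal/mol: of the steps counted, eight of ten or more bear that out. Left as it stands, this step's 38.6 kcal/mol at B3LYP-D3(BJ)/def2-SVP lies 7.5 kcal/mol from its barrier at ωB97M-V/def2-TZVP; adding the median gives 46.3 kcal/mol and leaves 0.2 kcal/mol: within the allowance. The 46 steps counted include this step.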